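Let us draw what we have on the board: `c1ccc([C:1]#[N+:5][S-:2])cc1.CS[C:9]#[C:4]C>>CS[c:9]1[c:1](-c2ccccc2)[n:5][s:2][c:4]1C`. One molecule is `[S-:2][N+:5]#[C:1]c1ccccc1`, with a phenyl group on C1, then N5, then the terminal sulfur S2. The other is the alkyne `C[C:4]#[C:9]SC`, where C4 carries a methyl group and C9 carries a methylthio group. C1-C9 forms and S2-C4 forms. The product `CS[c:9]1[c:1](-c2ccccc2)[n:5][s:2][c:4]1C` has a ring of five atoms. Now we change one thing. We swap the alkyne for `C[C:4]#[C:9]CO`, and C9 carries a hydroxymethyl group. The change therefore stands directly on an atom that gains a bond, and C4 keeps its methyl group.

What would someone expect from these drawings alone? The forecaster reasoned that a hydroxymethyl group would act as an alkyl substituent and leave the triple bond weakly polarized. The forecaster thought that a methylthio group would push its lone pairs into the triple bond. It reasoned that C4 would become the electron-rich end of the alkyne and C9 the electron-poor end. To the forecaster, C1 would be the electrophilic end of the other molecule and S2 the nucleophilic end. Joining C1 to C9 and S2 to C4 should then pair electrophile with electrophile and nucleophile with nucleophile. The forecaster argued that this mismatch would outweigh the push of the donor. It concluded that the hydroxymethyl member would have the lower barrier, and it guessed how wide the gap would be.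

Unless something else is named, an energy here is an electronic energy at ωB97M-V/def2-TZVP on geometries from B3LYP-D3(BJ)/def2-SVP in the gas phase and a barrier is counted from the separated molecules. On the order of the two barriers, the blind forecast that the hydroxymethyl member would have the lower barrier does not hold: the barrier in electronic energy above the separated molecules at ωB97M-V/def2-TZVP//B3LYP-D3(BJ)/def2-SVP in the gas phase for the methylthio member, 11.5 kcal/mol, is lower than that for the hydroxymethyl member, 12.7 kcal/mol. As for the gap, the blind forecast of 2.5 kcal/mol for the gap by which the hydroxymethyl member would lie below the other, both barriers taken in electronic energy above the separated molecules at ωB97M-V/def2-TZVP//B3LYP-D3(BJ)/def2-SVP in the gas phase, came out 3.7 kcal/mol too large. Swapping the group on C9, we find that the barrier in electronic energy above the separated molecules at ωB97M-V/def2-TZVP//B3LYP-D3(BJ)/def2-SVP in the gas phase of the methylthio member lies 1.2 kcal/mol below that of the hydroxymethyl member.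

Now we go to the two transition states and look at each in turn. By bond order is meant the Wiberg bond order in the IAO basis, at B3LYP-D3(BJ)/def2-SVP. Where on the path do we stand? In the calculation, the transition state is early in both members. The group sits on C9, and the bond we ask about is C1-C9, with S2-C4 as its partner. Setting the members side by side, the two members are about the same in the mean share of their change in bond order that the two forming bonds have made, the share of its change in bond order that C1-C9 has made and the share of its change in bond order that S2-C4 has made, all at the transition state. Within each member, we compare the two forming bonds. At the transition state of the methylthio member, S2-C4 and C1-C9 are about equally far along. Likewise, S2-C4 and C1-C9 are about equally far along at the transition state of the hydroxymethyl member.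

How evenly do the two bonds change? Here the synchronicity at the transition state of the hydroxymethyl member, 0.99, is larger than that at the transition state of the methylthio member, 0.93. And where does the step end, once the ring is closed? We find that the reaction energy in electronic energy between the separate, relaxed molecules of the two sides at ωB97M-V/def2-TZVP//B3LYP-D3(BJ)/def2-SVP in the gas phase for the hydroxymethyl member, -84.4 kcal/mol, and that for the methylthio member, -84.0 kcal/mol, are about the same.

We close with the energies from the geometry calculation itself. There the methylthio member has a barrier of 8.0 kcal/mol in electronic energy above the separated molecules at B3LYP-D3(BJ)/def2-SVP in the gas phase for the methylthio member. The hydroxymethyl member has a barrier of 9.0 kcal/mol in electronic energy above the separated molecules at B3LYP-D3(BJ)/def2-SVP in the gas phase for the hydroxymethyl member.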